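A student asks: if the methoxy group on this alkyne is replaced by bromine, what happens to the barrier of the cycloaddition, and what changes at the transition state?

Let us read the drawings before anything else. The methoxy member is `CC(C)[C:9]#[N+:7][O-:2].CO[C:4]#[C:3]C>>CO[c:4]1[o:2][n:7][c:9](C(C)C)[c:3]1C`, and the bromo member is `CC(C)[C:9]#[N+:7][O-:2].C[C:3]#[C:4]Br>>CC(C)[c:9]1[n:7][o:2][c:4](Br)[c:3]1C`. In both drawings C9 carries an isopropyl group and is bonded to N7, and N7 carries O2. On the other partner, C3 carries a methyl group. C4 carries the group that varies: methoxy in one member, bromo in the other. Two new bonds close a ring of five atoms: C9-C3 forms and O2-C4 forms. The change sits directly on an atom that gains a bond.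

What would one expect before any calculation? The forecaster reasoned that a methoxy group would push electron density onto the remote C3 and leave C4 relatively poor. That pattern should suit a dipole with an electrophilic C9 and a nucleophilic O2. Bromine was expected to polarise the triple bond only slightly. The bromo member should then behave much like an unactivated alkyne. The forecaster concluded that the methoxy member would have the lower barrier, and it guessed a size for the gap.

Here the level is ωB97M-V/def2-TZVP//B3LYP-D3(BJ)/def2-SVP in the gas phase, energies are told in electronic energy and a barrier is measured from the separated molecules, save where something else is named. The blind forecast that the methoxy member would have the lower barrier holds: the barrier in electronic energy above the separated molecules at ωB97M-V/def2-TZVP//B3LYP-D3(BJ)/def2-SVP in the gas phase for the bromo member, 18.0 kcal/mol, is higher than that for the methoxy member, 15.4 kcal/mol. On the size of the gap, the blind forecast of 4.0 kcal/mol for the gap by which the methoxy member would lie below the other, both barriers taken in electronic energy above the separated molecules at ωB97M-V/def2-TZVP//B3LYP-D3(BJ)/def2-SVP in the gas phase, came out 1.4 kcal/mol too large, which counts as a hit. Going from one member to the other, the barrier in electronic energy above the separated molecules at ωB97M-V/def2-TZVP//B3LYP-D3(BJ)/def2-SVP in the gas phase of the methoxy member lies 2.6 kcal/mol below that of the bromo member.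

Now look at each transition state, one bond at a time. The group stands on C4. The next bond to ask about is O2-C4. O2-C4 at the transition state of the bromo member, 2.32 Å, is shorter than that bond at the transition state of the methoxy member, 2.51 Å. The other forming bond joins C3 to C9. C9-C3 at the transition state of the methoxy member, 2.24 Å, is shorter than that bond at the transition state of the bromo member, 2.28 Å.

Lengths are one measure, and the progress of each bond is another. In what comes now, by bond order is meant the Wiberg bond order in the IAO basis, at B3LYP-D3(BJ)/def2-SVP. Taking each bond's progress in that sense, the two members are about the same in the share of its change in bond order that C9-C3 has made and the share of its change in bond order that O2-C4 has made, all at the transition state. For the bromo member on its own, C9-C3 and O2-C4 are about equally far along at the transition state of the bromo member. On the position of the saddle point, the transition state is early in both members.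

Both paths end in the ring drawn above, and the reaction energies come next. The reaction energy in electronic energy between the separate, relaxed molecules of the two sides at ωB97M-V/def2-TZVP//B3LYP-D3(BJ)/def2-SVP in the gas phase for the methoxy member, -92.9 kcal/mol, is lower than that for the bromo member, -85.0 kcal/mol. One further pair of barriers remains to be read. The barrier in electronic energy above the separated molecules at B3LYP-D3(BJ)/def2-SVP in the gas phase for the methoxy member, 10.4 kcal/mol, is lower than that for the bromo member, 13.9 kcal/mol.

What does the O2-C4 distance at the transition state do alongside the barrier in this pair?

In this pair the lower barrier in electronic energy above the separated molecules at ωB97M-V/def2-TZVP//B3LYP-D3(BJ)/def2-SVP in the gas phase goes with the longer O2-C4 distance at the transition state.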